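`CC(=O)[N-:1]/[N+:4](C)=[N:2]/C(F)(F)F.N#CC[C:6]#[CH:9]>>CC(=O)[N:1]1[N:4](C)[N:2](C(F)(F)F)[C:6](CC#N)=[CH:9]1`

`CC(=O)[N-:1]/[N+:4](C)=[N:2]/C(F)(F)F.Cl[C:6]#[CH:9]>>CC(=O)[N:1]1[N:4](C)[N:2](C(F)(F)F)[C:6](Cl)=[CH:9]1`

The two reactions drawn here belong to one class: read from left to right, each is a 1,3-dipolar cycloaddition of an azimine to an alkyne.

Same in both: the azimine, a chain of three nitrogens. N1 at one end carries the acetyl group and the formal negative charge. N4 in the middle carries a methyl group and the formal positive charge. N2 at the other end carries the trifluoromethyl group and is double-bonded to N4. The partner in both is a terminal alkyne, C6 triple-bonded to C9, with a hydrogen on C9.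

Bonds as drawn, same for both: N2-C6 forms and N1-C9 forms, two new bonds, and none is drawn as breaking. N2-N4 drops to a single bond, and C6-C9 goes from triple to double.

The one group that changes is the one on C6. In the cyanomethyl member, C6 carries a methylene end bearing a cyano group; in the chloro member, C6 carries a chlorine atom. Either way the group sits directly on an atom that gains a bond.

Products: each is a neutral ring of five atoms, closed through N1, N4, N2, C6 and C9. The acetyl, methyl and trifluoromethyl groups stay on their nitrogens and the hydrogen stays on C9. The cyanomethyl member's product has the cyanomethyl group on C6, and the chloro member's product has chlorine there.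

Electronic energy and the gas phase hold for every barrier here; a barrier means, for both members, the height above the separated molecules; at 1.0 kcal/mol or less a gap counts as too close to call; the energies at both levels rest on the geometries optimised at B3LYP-D3(BJ)/def2-SVP.

The barriers at B3LYP-D3(BJ)/def2-SVP are 5.0 kcal/mol for the cyanomethyl member and 8.2 kcal/mol for the chloro member: the cyanomethyl member has the lower one, by 3.2 kcal/mol.

The cyanomethyl member's barrier stands at 10.8 kcal/mol and the chloro member's at 13.0 kcal/mol at B3LYP-D3(BJ)/def2-TZVP; between the two lies a gap of 2.2 kcal/mol, the cyanomethyl member being the lower.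

The barriers move by +5.8 kcal/mol for the cyanomethyl member and by +4.8 kcal/mol for the chloro member between B3LYP-D3(BJ)/def2-SVP and B3LYP-D3(BJ)/def2-TZVP; the chloro member's barrier less the cyanomethyl member's makes a gap of +3.2 kcal/mol before the change and of +2.2 kcal/mol after, a move of 1.0 kcal/mol.

Across 532 counted pairs of 359 reactions in this class, a gap moves by 0.6 kcal/mol in the median where a barrier moves by 5.1 kcal/mol (sizes alone), and by 1.4 kcal/mol or less in eight pairs of ten; 355 of the pairs have a gap that is called at B3LYP-D3(BJ)/def2-SVP: at B3LYP-D3(BJ)/def2-TZVP the order is kept in 311 of these, turned round in none and too close to call in 44; this pair is among those counted.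

When a further pair of the class is taken up, the gap at B3LYP-D3(BJ)/def2-TZVP is usually found within 1.4 kcal/mol of the gap at B3LYP-D3(BJ)/def2-SVP; the barriers themselves move at least twice as far: 5.1 kcal/mol in the median against 0.6 kcal/mol; none of these numbers says how accurate either level is.

Worked on this pair: a move of 1.0 kcal/mol, within the 1.4 kcal/mol that eight of ten keep; the pair's order holds: the cyanomethyl member has the lower barrier at B3LYP-D3(BJ)/def2-SVP and at B3LYP-D3(BJ)/def2-TZVP.

How often such an estimate holds was counted on some computed cases of the class; for further cases it may hold less often.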